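An aldehyde group at one end and an oxime group at the other flank a chain of two methylene groups in the reactant of this step: `O=[CH:2][CH2:4][CH2:7]/[CH:3]=N\O>>[CH2:4]=[CH2:7].O=[CH:2]/[CH:3]=N\O`. Sorted by what happens to the bonds, this step stands with steps that start from one molecule, from two public data sets, recomputed at one level, in which likewise a carbon-carbon bond forms, two carbon-carbon bonds break and a carbon-carbon single bond becomes a double bond. The class takes in which changing bonds share an atom and leaves out all else in a structure; in size the members go up to 10 non-hydrogen atoms.

What does each reacting atom bear in the starting molecule? C2 is the aldehyde carbon, with one hydrogen and a double bond to oxygen. C3 is the oxime carbon, with one hydrogen and a double bond to nitrogen, and that nitrogen carries a hydroxyl group. C4 and C7 are the methylene carbons, with two hydrogens each. C4 is bonded to C2, C7 is bonded to C3, and a single bond joins C4 to C7. The molecule is an open chain of four carbons, with no ring as drawn.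

Which bonds change? C4-C2 breaks and C7-C3 breaks. C2-C3 forms, between the two carbons that carry oxygen and nitrogen. C4-C7 rises to a double bond. At the saddle point the reacting atoms C2, C3, C4 and C7 form a ring of four atoms.

What comes out? One molecule gives two. Ethene, `[CH2:4]=[CH2:7]`, is made up of C4 and C7 with their hydrogens. The other product, `O=[CH:2]/[CH:3]=N\O`, has the aldehyde carbon C2 directly bonded to the oxime carbon C3.

In this class one molecule passes through the saddle point; level, geometries and harmonic frequencies: B3LYP-D3(BJ)/def2-SVP; an ideal gas, 298.15 K, 1 atm; barriers count from the minimum at the reactant end of the path. A free energy of activation holds more than the electronic barrier: the changes in zero-point energy and thermal enthalpy, and the entropy change times minus the temperature. In free energy the barrier of this step reads 79.0 kcal/mol, in electronic energy 80.5 kcal/mol: they differ by the correction, -1.5 kcal/mol. -2.1 kcal/mol is the median correction over 406 of the class's steps, and -3.5 kcal/mol to -1.0 kcal/mol holds four in five of them; the step told here lies inside that range. An estimate for a further step of the class: its electronic barrier with 2.1 kcal/mol taken off, give or take 1.4 kcal/mol; at least four counted steps in five bear that out. For this step the median correction gives 78.4 kcal/mol, the computed barrier 79.0 kcal/mol: a gap of 0.6 kcal/mol, inside the margin.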